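The drawing `CC/[N:5]=[CH:1]/[C:6](C(=O)OC)=[N+:8]=[N-:4]>>CC[n:5]1[cH:1][c:6](C(=O)OC)[n:8][n:4]1` places an ethyl group on the imine nitrogen N5 and a methyl ester group on C6, the carbon of the diazo group. As drawn, from left to right, this step is a ring closure of an alpha-diazoimine to a 1,2,3-triazole. The reactant is an open-chain molecule in which N5 is doubly bonded to C1 and C1 is singly bonded to C6. C1 carries one hydrogen atom. The diazo group extends from C6 through N8 to the terminal nitrogen N4, with a formal positive charge on N8 and a formal negative charge on N4. The product is a five-membered ring of three nitrogen atoms and two carbon atoms, and it carries no formal charges. Reactant and product are isomers, with one molecule on each side of the step. The new bond is N5-N4, which joins the two ends of the stretch from N5 through C1, C6 and N8 to N4 and closes the ring. No bond breaks as drawn. With the ring written in localised single and double bonds, N5-C1 and C6-N8 drop to single bonds and C1-C6 rises to a double bond. Everything here is at B3LYP-D3(BJ)/def2-SVP in the gas phase, the geometries and harmonic frequencies too; for both reaction energies the reactant side's energy is taken off the product side's: a difference between the reactant and the product, each at its lowest located minimum; the class is one in which one molecule becomes another. This step's reaction energy is -18.1 kcal/mol in electronic energy and -15.9 kcal/mol with zero-point energy: a correction of +2.2 kcal/mol. Every vibration keeps some energy even at absolute zero, its zero-point energy; no molecule is gained or lost here, so the correction reflects stiffer or softer vibrations, not more or fewer of them. For the 14,077 computed steps of whatever class in which one molecule becomes another, the largest with 26 non-hydrogen atoms, the median correction is 0.0 kcal/mol, four in five from -0.9 kcal/mol to +1.8 kcal/mol; where no class is known, nothing is added to the electronic reaction energy; keep a margin of 1.8 kcal/mol. Counting this class alone, 92 steps give a median correction of +2.1 kcal/mol, four in five between +1.8 kcal/mol and +2.5 kcal/mol; the step told here stands inside that range. The reaction energy with zero-point energy of a further step of this class is estimated by its electronic reaction energy plus 2.1 kcal/mol, the margin being 0.4 kcal/mol, that range's farthest reach from its median; a margin here is on the correction alone, not on the reaction energy's own accuracy. This step by the coarser rule: -18.1 kcal/mol unchanged, against -15.9 kcal/mol from the calculation, a gap of 2.2 kcal/mol, outside that rule's margin of 1.8 kcal/mol. The class's rule, worked likewise: -18.1 kcal/mol plus 2.1 kcal/mol gives -16.0 kcal/mol, 0.1 kcal/mol from the computed -15.9 kcal/mol, inside the class's margin of 0.4 kcal/mol; of the two the class's rule lands nearer.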